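Look at this reaction with me: `COC(=O)C[C@H:4]1O[CH2:3][CH:7]=[CH:1]1>>COC(=O)C[c:4]1o[cH:3][cH:7][cH:1]1.[H][H]`. Start with the bonds that have to be made and broken: H4-H3 forms, while H4-C4 and C3-H3 break. That is one new bond and two lost, and every one of them involves hydrogen. Where are those two hydrogens in the reactant? Read `COC(=O)C[C@@H:4]1[CH:1]=[CH:7][CH2:3]O1` and you see a five-membered ring of one oxygen and four carbons. H4 is attached to C4, which also carries a methylene group bearing the ester group. H3 is one of the two hydrogens on C3. C4 and C3 are the two ring carbons joined to the oxygen, so that oxygen stands between the two carbons giving up hydrogen. And the other ring carbons? C1 and C7 are joined by the one double bond of the ring, and each keeps its single hydrogen. Take away H4 and H3, and C4 and C3 are each short of one bond. How does the ring settle that? C4-C1 rises to a double bond, C7-C3 rises to a double bond, and C1-C7 drops to a single bond. So the one ring double bond of the reactant becomes two in `COC(=O)C[c:4]1[cH:1][cH:7][cH:3]o1`, and `[H][H]` leaves as a hydrogen molecule. Check the count: the ring carries five hydrogens in the reactant and three in the product, and the two missing ones are the pair that leaves. Does anything happen at the ester group? Its bonds stay as drawn on both sides. C4 is a stereocentre in the reactant; it carries no hydrogen in the product, and the stereocentre is gone. How high is the barrier to all of this?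

Energies are electronic, at B3LYP-D3(BJ)/def2-SVP; the barrier is counted from the minimum at the reactant end of the path; each number in a solvent rests on single points at the gas-phase geometries and is set against the gas phase; 0.5 kcal/mol or less counts as about the same. For this step the calculation arrives at a barrier of 50.7 kcal/mol in the gas phase. With the conductor-like model, acetonitrile raises the barrier by 0.4 kcal/mol; toluene raises it by 0.2 kcal/mol: both count as about the same as in the gas phase. With SMD, acetonitrile raises the barrier by 0.3 kcal/mol; toluene raises it by 0.3 kcal/mol: both count as about the same as in the gas phase. For each solvent the two continuum models, the conductor-like one and SMD, give barriers within 0.5 kcal/mol of each other. Back to the ring as drawn: C3 and C4 are the carbons giving up hydrogen, and C1 and C7 link them along the other side of the ring. The charges are IAO charges. The named atoms are the ring carbons C1, C3, C4 and C7 and the hydrogens H4 and H3: H4-C4 and C3-H3 break, H4-H3 forms, C4-C1 and C7-C3 rise to double bonds, and C1-C7 drops to a single bond. The named atoms bear 0.16 e less charge, whatever its sign, at the transition state than at the reactant end of the path. Of every 100 steps computed alike whose named atoms bear over 0.10 e less charge, signs aside, at the transition state, acetonitrile in the conductor-like model lowers the barrier in 31, leaves it about the same in 35 and raises it in 34: this step is one of the 35 with about the same barrier; in SMD acetonitrile leaves this step's barrier about the same.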